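`Fc1c(F)c(F)c([C:2]#[N+:1][S-:3])c(F)c1F.CC(C)(C)[C:6]#[CH:8]>>CC(C)(C)[c:6]1[c:2](-c2c(F)c(F)c(F)c(F)c2F)[n:1][s:3][cH:8]1`

`C[C:2]#[N+:1][S-:3].CC(C)(C)[C:6]#[CH:8]>>CC(C)(C)[c:6]1[c:2](C)[n:1][s:3][cH:8]1`

Each of the two reactions drawn here, read from left to right, is a 1,3-dipolar cycloaddition of a nitrile sulfide to an alkyne.

Same in both the pentafluorophenyl member and the methyl member: the alkyne, tert-butylacetylene, `[CH:8]#[C:6]C(C)(C)C`. Its triple bond is C6-C8; C6 carries the tert-butyl group and C8 carries the terminal hydrogen. Same too: the reacting chain of the nitrile sulfide, with C2, N1 and S3 in a row, C2-N1 drawn triple, a formal plus charge on N1 and a formal minus charge on S3.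

Two bonds form, C2-C6 and S3-C8. No bond breaks in the drawing. C2-N1 and C6-C8 are drawn triple on the left and as ring bonds on the right.

The one change is the group on C2. In the pentafluorophenyl member it is a benzene ring, bonded to C2 through one ring carbon, with a fluorine on each of the other five ring carbons. In the methyl member it is a methyl group. In both, the group is bonded directly to a reacting atom, one end of the new C2-C6 bond. The link from C2 to its group is drawn single on both sides of each reaction.

Each product is an isothiazole, a five-membered ring of one sulfur, one nitrogen and three carbons. Going round the ring: S3, N1, C2, C6, C8. The tert-butyl group on C6 ends up next to the varied group on C2, and C8 keeps its hydrogen.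

Gaps of 1.0 kcal/mol or less are left uncalled; either member's barrier starts from the separated molecules; all barriers here are electronic energies from one level, B3LYP-D3(BJ)/def2-SVP; each structure is the one optimised in the gas phase, and the solvent model is laid on it by a single point.

The pentafluorophenyl member comes to a barrier of 10.2 kcal/mol in the gas phase, the methyl member to one of 12.2 kcal/mol, a gap of 2.0 kcal/mol with the pentafluorophenyl member as the lower.

The pentafluorophenyl member's barrier stands at 12.5 kcal/mol and the methyl member's at 16.2 kcal/mol in a conductor-like polarizable continuum model of acetonitrile; the gap is 3.7 kcal/mol, and the lower barrier is the pentafluorophenyl member's.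

The barriers move by +2.3 kcal/mol for the pentafluorophenyl member and by +4.0 kcal/mol for the methyl member between the gas phase and the conductor-like model of acetonitrile; with its sign, as the methyl member's barrier less the pentafluorophenyl member's, the gap reads +2.0 kcal/mol and then +3.7 kcal/mol: a move of 1.7 kcal/mol.

Across 312 counted pairs of 247 reactions in this class, the sizes of the moves have these medians: 2.4 kcal/mol for a barrier, 0.2 kcal/mol for a gap; for eight of ten gaps the move is 0.6 kcal/mol or less; the order that is called in the gas phase, in 99 pairs, stands in the conductor-like model of acetonitrile in 75, is turned round in none and is too close to call in 24; the count holds this pair too.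

For a further pair of this class, the gap in the gas phase stands for the gap in the conductor-like model of acetonitrile, give or take 0.6 kcal/mol in eight cases of ten; a single barrier is another matter: its median move, 2.4 kcal/mol, is at least twice the gap's, 0.2 kcal/mol; the 0.6 kcal/mol comes from the spread of the gaps' moves and holds nothing of the error of the continuum model.

The gap of this pair moves by 1.7 kcal/mol, which lies beyond the 0.6 kcal/mol of eight in ten; the order of the two holds, with the pentafluorophenyl member the lower in the gas phase as in the conductor-like model of acetonitrile.

How often such an estimate holds was counted on some computed cases of the class; for further cases it may hold less often.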